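`C[C:10]([CH3:5])=[CH:8][C-:1](C)[N+:7]#[C:3]c1c(F)c(F)c(F)c(F)c1F`

Notes to self on this one. On the left, the nitrile carbon C3 carries a pentafluorophenyl ring and is triple-bonded to N7, which bears the formal positive charge. Next to N7 stands C1, with a methyl group and the formal negative charge. C1 is bonded to C8, a carbon with one hydrogen, and C8 is double-bonded to C10, which carries two methyl groups. One of these methyl groups is C5, and H5 is one of its three hydrogens.

The reaction as drawn: `C[C:10]([CH3:5])=[CH:8][C-:1](C)[N+:7]#[C:3]c1c(F)c(F)c(F)c(F)c1F>>C[C:10](=[CH2:5])/[CH:8]=[C:1](C)\[N:7]=[CH:3]\c1c(F)c(F)c(F)c(F)c1F`.

The step drawn here, read from left to right, is a [1,6] shift of hydrogen from a methyl group, cis to the dipole on the far carbon of the vinyl group, to the nitrile carbon of a C-vinyl nitrile ylide, giving a 2-azatriene.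

H5 passes from C5 to C3. The H5-C5 bond breaks and the H5-C3 bond forms, and C3 ends up bearing the former H5 beside the pentafluorophenyl ring. In the chain between them, C5-C10 rises to a double bond, which makes C5 a methylene end. C10-C8 drops to a single bond. C8-C1 rises to a double bond. The triple bond at C3 is drawn as a carbon-nitrogen double bond on the right, and the product is drawn with formal charges on neither C1 nor N7. Its three double bonds alternate with single bonds along the chain. Counted along that chain, C5, C10, C8, C1, N7 and C3 make six atoms, with C5 and C3 at its ends.

The geometries are those optimised in the gas phase, and a solvent model enters by single-point energies on them; the zero of every barrier is the reactant at its lowest located minimum; the level is B3LYP-D3(BJ)/def2-SVP throughout, and the kind of energy is electronic.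

For this step a barrier of 11.6 kcal/mol in a conductor-like polarizable continuum model of acetonitrile stands beside one of 12.2 kcal/mol in the SMD (solvation model based on density) continuum model of acetonitrile, and the shift is +0.6 kcal/mol.

With 166 steps of this class counted, the shift of the barrier has +0.6 kcal/mol as its median and +0.5 kcal/mol to +0.8 kcal/mol as the span of eight in ten; this step, itself counted, lies within that span.

Turning to a further step of this class, the barrier in the SMD model of acetonitrile is estimated as the one in the conductor-like model of acetonitrile plus 0.6 kcal/mol; that estimate has a margin of 0.2 kcal/mol (so far does the span reach from its median); that margin is on the change of model alone.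

Put to this step, the rule gives 11.6 kcal/mol plus 0.6 kcal/mol, or 12.2 kcal/mol: to the tenth the barrier computed in the SMD model of acetonitrile; with nothing added the gap would be 0.6 kcal/mol.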